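`O=C1CC[N+:4](=[CH2:6])[N-:8]1.CN(C)C(=O)[CH:7]=[CH2:3]>>CN(C)C(=O)[C@H:7]1[N:8]2C(=O)CC[N:4]2[CH2:6][CH2:3]1`

`O=C1CC[N+:4](=[CH2:6])[N-:8]1.CCC[CH:7]=[CH2:3]>>CCC[C@H:7]1[N:8]2C(=O)CC[N:4]2[CH2:6][CH2:3]1`

One class holds both reactions shown: taken from left to right as drawn, either one is a 1,3-dipolar cycloaddition of an azomethine imine to an alkene.

Both reactions share one molecule on the left-hand side: a five-membered ring of a carbonyl carbon, two methylene carbons, N4 and N8, in which N4 carries a formal positive charge and a double bond to the exocyclic methylene carbon C6, and N8 carries a formal negative charge. Its partner on the left-hand side is a terminal alkene with the methylene end C3 and the substituted carbon C7. The right-hand side of each reaction is a single molecule in which two five-membered rings share the bond between the two nitrogen atoms. Two bonds are new there, C6-C3 and N8-C7, and they close a ring of C7, N8, N4, C6 and C3. C6-N4 drops to a single bond, and C3-C7 drops to a single bond. The formal charges on N4 and N8 are gone. The one changed group sits on C7 on both sides, directly on an atom whose bonds change: in the dimethylcarbamoyl member it is the dimethylcarbamoyl group, attached through its carbonyl carbon, and in the propyl member it is the propyl group, attached through a methylene carbon.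

The four numbers rest on the structures optimised in the gas phase; either member's reaction energy is a difference between the separate, relaxed molecules of the two sides: right-hand side less left-hand side; the reaction energies compared are electronic ones, from the single level B3LYP-D3(BJ)/def2-SVP; two reaction energies within 1.0 kcal/mol of each other are too close to call; otherwise the more negative one is named as the lower.

The dimethylcarbamoyl member has a reaction energy of -45.8 kcal/mol in the gas phase, the propyl member one of -44.9 kcal/mol; the two differ by 0.9 kcal/mol: too close to call.

In a conductor-like polarizable continuum model of acetonitrile, -36.2 kcal/mol is computed as the reaction energy of the dimethylcarbamoyl member, -38.1 kcal/mol as that of the propyl member; the two differ by 1.9 kcal/mol, with the propyl member the lower.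

The difference, the propyl member's reaction energy less the dimethylcarbamoyl member's, is itself a reaction energy: that of a formal exchange, the propyl member's reaction run forwards and the dimethylcarbamoyl member's run backwards.

From the gas phase to the conductor-like model of acetonitrile, +9.6 kcal/mol is the shift of the dimethylcarbamoyl member's reaction energy and +6.8 kcal/mol that of the propyl member's; the difference was +0.9 kcal/mol and becomes -1.9 kcal/mol: a change of 2.8 kcal/mol.

For 288 counted pairs from 303 reactions of the class, a reaction energy shifts by 5.5 kcal/mol in the median, a difference by 0.8 kcal/mol (sizes only); eight in ten differences change by 1.6 kcal/mol at most; a lower member is named in the gas phase in 200 pairs; in the conductor-like model of acetonitrile that member stays lower in 165, gives way in 3, and the call is too close in 32; the pairs counted for the class include this pair.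

If a pair is a new one of this class, the difference in the conductor-like model of acetonitrile can be put equal to the one in the gas phase, a rule that is off by 1.6 kcal/mol or less eight times out of ten; the ranking is kept in 165 of 200 ranked pairs; for a single reaction energy the median shift is 5.5 kcal/mol: at least twice a difference's 0.8 kcal/mol; the counts compare one setting with the other and give no verdict on the continuum model.

In this pair the difference changes by 2.8 kcal/mol, outside the rule's 1.6 kcal/mol; no ranking can be given in the gas phase; in the conductor-like model of acetonitrile the propyl member is the lower.

How often such an estimate holds was counted on some computed cases of the class; for further cases it may hold less often.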